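The bonds to make and break are in this drawing: `CC(=O)[C:5](=[CH2:4])[CH2:3][O:8][C:9]#[N:1]>>CC(=O)[C:5]([CH2:4][N:1]=[C:9]=[O:8])=[CH2:3]`. N1-C4 has to be made and O8-C3 has to be broken, and the nitrogen end of the cyano group is what reaches C4. The starting molecule is a methyl ketone, with its carbonyl carbon bonded to C5, the middle carbon of the three-carbon stretch C3, C5, C4. C4 is a methylene end joined to C5 by a double bond. C3 is a methylene group that bears O8, O8 is bonded to C9, and C9 is joined to N1 by a triple bond. At the transition state the reacting atoms form a ring of six atoms. C5-C4 drops to a single bond and C3-C5 rises to a double bond. C9-O8 rises to a double bond, and N1-C9 goes from triple to double. The product is an isocyanate: C4 now bears N1, and C3 is now the methylene end on C5.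

For this reaction's class there is a card (a summary in numbers, counted over reactions of one class), made from 34 reactions that we computed ourselves; as drawn, each is a [3,3]-sigmatropic rearrangement of an allylic cyanate or thiocyanate to an isocyanate or isothiocyanate; all of them start from an allyl cyanate. Among the card's reactions the group on the middle allyl carbon of the cyanate changes; that is all in which they differ as drawn. All energies here are electronic, at ωB97M-V/def2-TZVP//B3LYP-D3(BJ)/def2-SVP in the gas phase, and a barrier is measured from the minimum at the reactant end of the path. The card's median barrier is 20.0 kcal/mol, and eight of ten of its barriers lie between 18.8 kcal/mol and 23.4 kcal/mol. Estimating each member by the median of all the others gives a mean absolute error of 1.3 kcal/mol, and 79% of the members come out within two kcal/mol. The card's estimate for this reaction, made without it, comes to 20.1 kcal/mol. The barrier that the calculation finds for this reaction is 18.8 kcal/mol. That lies at the lower edge of the span of the card's middle eight tenths, within 0.1 kcal/mol of that end. The estimate stands 1.3 kcal/mol too high, which is about as large as the 1.3 kcal/mol that the card errs by on the mean. At the saddle point, N1-C4: between 2.33 Å and 2.44 Å in eight of ten of the card's reactions, 2.41 Å by the card's estimate, 2.32 Å in the calculation; O8-C3: between 1.97 Å and 2.07 Å in eight of ten of the card's reactions, 2.02 Å by the card's estimate, 1.98 Å in the calculation.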